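The bonds that have to be made and broken, atom label by atom label, stand in the reaction as drawn: `O=[N+]([O-])c1cccc([C:3]2=[CH:10][C@@H:11]3[CH:4]=[CH:9][C@H:5]2[CH2:6][CH2:2]3)c1>>O=[N+]([O-])c1cccc(-[c:3]2[cH:10][cH:11][cH:4][cH:9][cH:5]2)c1.[CH2:6]=[CH2:2]`. As drawn, from left to right, this step is a retro-Diels-Alder loss of an alkene from a bicyclooctadiene to an arene. Two bonds break, C11-C2 and C5-C6. No pair of labelled atoms that is apart in the reactant ends up joined; the other changes are changes of bond order within the carbon skeleton already present.

The reactant is a bicyclooctadiene with two bridgehead carbons, C11 and C5, each bearing one hydrogen and each a stereocentre as drawn. Three two-carbon bridges join these bridgeheads. One is C10 and C3, joined by a double bond. Another is C4 and C9, also joined by a double bond. The third is C6 and C2, joined by a single bond, with two hydrogens on each carbon. Any two of the bridges, with the bridgeheads, make a six-membered ring.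

C10, C4 and C9 each bear one hydrogen. C3 bears no hydrogen: it carries the aryl substituent, a benzene ring with a nitro group meta to the bond to C3. The nitro group stands on none of the labelled atoms.

C6-C2 rises to a double bond. C11-C10, C11-C4, C3-C5 and C5-C9, single bonds as drawn in the reactant, gain double-bond character. C10-C3 and C9-C4, double bonds as drawn in the reactant, become bonds of the new ring.

New in the products are a benzene ring of the six carbons C3, C10, C11, C4, C9 and C5, joined through C3 to the nitro-bearing ring, and a separate molecule of ethene made of C6 and C2.

Both barriers count from the reactant at its lowest located minimum, at B3LYP-D3(BJ)/def2-SVP, with geometries and harmonic frequencies of that level, as an ideal gas at 298.15 K and 1 atm; in this class one molecule passes through the saddle point. A Gibbs free energy of activation adds to the electronic barrier the changes in zero-point energy, thermal enthalpy and, times minus the temperature, entropy. 29.7 kcal/mol in electronic energy, 26.6 kcal/mol in free energy: a correction of -3.1 kcal/mol. One molecule keeps its translation and nearly all its rotation: the entropy term alone comes to -0.6 kcal/mol. 113 reactions counted for the class: a median correction of -3.0 kcal/mol, four in five between -3.4 kcal/mol and -2.7 kcal/mol; here it lies inside that range. For a further reaction of the class: its electronic barrier less 3.0 kcal/mol, margin 0.4 kcal/mol: enough in at least four of five counted reactions. Here: 29.7 kcal/mol less 3.0 kcal/mol leaves 26.7 kcal/mol, against 26.6 kcal/mol computed: 0.1 kcal/mol apart, inside the margin.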